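Which bonds have to be made and broken in `CC/[C:9](=[N:3]\C)[O:2][C:6](C)=O>>CC[C:9]([N:3](C)[C:6](C)=O)=[O:2]`, and what stands on each side of the arrow?

As drawn, from left to right, this step is a Mumm rearrangement.

N3-C6 has to be made and O2-C6 has to be broken. On the left stands an open-chain molecule built around C9, which carries an ethyl group, a double bond to N3 and a single bond to O2. N3 bears a methyl group. O2 links C9 to C6, the carbonyl carbon of an acetyl group. On the right stands an imide: N3 carries the methyl group and two acyl groups, a propanoyl group through C9 and an acetyl group through C6. C6 passes from O2 to N3, two atoms that are both bound to C9 on the left. In the product C9-O2 rises to a double bond, and C9-N3 drops to a single bond.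

The energies are electronic, in the gas phase; one set of geometries, optimised at B3LYP-D3(BJ)/def2-SVP, serves both levels; by reaction energy is meant the difference between the reactant and the product, each at its lowest located minimum. From B3LYP/def2-SVP to B3LYP-D3(BJ)/def2-SVP this step's reaction energy goes from -19.0 kcal/mol to -20.3 kcal/mol: the reaction energy shifts by -1.3 kcal/mol. Among the 147 steps counted for this class, shifts run from -3.3 kcal/mol to -1.1 kcal/mol in eight cases of ten, with a median of -2.5 kcal/mol; this step, one of those counted, lies inside that span. For a further step in this class, take 2.5 kcal/mol off its reaction energy at B3LYP/def2-SVP to estimate the one at B3LYP-D3(BJ)/def2-SVP, give or take 1.4 kcal/mol (how far the span above reaches from its median); the margin tells how well the one level can stand in for the other in this class, not how accurate either is. This step by the rule: -19.0 kcal/mol less 2.5 kcal/mol comes to -21.5 kcal/mol, where B3LYP-D3(BJ)/def2-SVP gives -20.3 kcal/mol, a gap of 1.2 kcal/mol, inside the margin.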